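The reactant `C[CH2:8][C:7](=O)/[C:2](N)=[N:4]\O` carries an ethyl group whose methylene carbon C8 is bonded to the carbonyl carbon C7. C7 is bonded in turn to C2, which bears an amino group and is doubly bonded to the oxime nitrogen N4; N4 holds a hydroxyl group. In the product `C[CH2:8][N:4](O)[C:2](N)=[C:7]=O` the ethyl group stands on N4, and C7 has become the central carbon of a ketene unit. Two bonds are exchanged between the two drawings. C8-N4 forms. C8-C7 breaks. In the frame, C2-C7 rises to a double bond and C2-N4 drops to a single bond. The four reacting atoms C8, C7, C2 and N4 make up a ring of four at the transition state.

What would one anticipate from the drawings alone? The forecaster reasoned that a saturated carbon with no lone pair and no pi system of its own should be held as a bridge over the three-atom frame, with both partial bonds expected to be long and weak. It reasoned that such an arrangement would lie close to an ethyl fragment set over the remaining frame. The forecaster thought that the amino and hydroxyl groups would feed some electron density into the frame and that the carbonyl group would take it up, but that this help should leave the barrier high. The forecaster judged that the breaking carbon-carbon bond would have lost the greater part of its bond order while the new carbon-nitrogen bond would be only partly made, so it expected the breaking bond to be the further along of the pair.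

Now the geometry of the saddle point. The calculation gives C8-N4 at 2.06 Å and C8-C7 at 2.25 Å at the transition state. For the forming bond, the forecast of 2.12 Å for C8-N4 came out 0.06 Å too long, which counts as a hit. For the breaking bond, the forecast of 2.20 Å for C8-C7 came out 0.05 Å too short, which counts as a hit.

Lengths alone do not say how much bonding remains, and a second measure is needed: by bond order is meant the Wiberg bond order in the IAO basis, by charge the IAO charge, at B3LYP-D3(BJ)/def2-SVP on the data set's geometries. The calculation gives a C8-N4 bond order of 0.47 at the transition state and a C8-C7 bond order of 0.30. As shares of the whole change, C8-N4 has made 47% of its change in bond order, and C8-C7 has made 70% of its change in bond order. On the comparison of the pair: the blind forecast that C8-C7 would be further along than C8-N4 at the transition state has the numbers leaning in its favour: they put C8-C7 ahead, though not by enough on every measure for a firm call. The frame can be asked the same question, and the calculation gives a C2-C7 bond order of 1.32 at the transition state and a C2-N4 bond order of 1.26. As to where the structure stands between the two sides, the two forming and breaking bonds have made 59% of their change in bond order on average, and the saddle point is central.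

How polar is the migrating carbon at this geometry? The calculation gives C8 with a charge of -0.23 e at the transition state, C7 with a charge of 0.29 e and N4 with a charge of -0.11 e.

The energies remain, and their convention has to be fixed beforehand: what follows is electronic energy at B3LYP-D3/TZVP in the gas phase wherever nothing else is named, with each barrier counted from the reactant as the data set optimised it on its own. The energies are the RGD1 data set's own, at B3LYP-D3/TZVP; the set assigned the saddle point to this reaction with a trained classifier and reports no path followed from it at a DFT level; bond orders and charges are ours, at B3LYP-D3(BJ)/def2-SVP on the data set's geometries. For the forward direction the calculation gives a barrier of 95.5 kcal/mol in electronic energy at B3LYP-D3/TZVP in the gas phase (above the reactant as the data set optimised it on its own). On this quantity, the blind forecast of 62.0 kcal/mol for the barrier in electronic energy at B3LYP-D3/TZVP in the gas phase (above the reactant as the data set optimised it on its own) came out 33.5 kcal/mol too low. Setting product against reactant, the calculation gives a reaction energy of 40.2 kcal/mol in electronic energy at B3LYP-D3/TZVP in the gas phase (between the molecules of the two sides, each as the data set optimised it on its own). For the way back from the ketene the calculation gives a 55.3 kcal/mol reverse barrier in electronic energy at B3LYP-D3/TZVP in the gas phase (above the product as the data set optimised it on its own).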